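The forecaster in this case had the drawn structures and the list of changing bonds before it, and nothing from the calculation. It could see no energy of any structure and no distance at the transition state. What it saw was this reaction: `O(CC(F)(F)F)[C@@]([NH2+:7]CCC)(C(C)(OC(C(O)=O)(C)C)C)[O-:1].c1c[c:9](=[O:4])[nH:6]cc1>>FC(CO[C@@]([NH:7]CCC)(C(C)(OC(C)(C)C(=O)O)C)[OH:1])(F)F.c1[c:9]([OH:4])[n:6]ccc1`

In kind, the step is a proton relay through 2-pyridone which converts a zwitterionic tetrahedral adduct into the neutral one.

The substrate bears a formal positive charge on N7 and a formal negative charge on O1, and both atoms are bonded to the same tetrahedral carbon. In the pyridone, N6 carries H6 and the neighbouring ring carbon C9 carries O4. Two bonds form, O1-H6 and H7-O4, and two break, N7-H7 and N6-H6.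

The forecaster reasoned that the separated charges of the substrate would be very costly, with only neighbouring groups and the bridging pyridone to stabilise them. It reasoned that neutralising those charges should release a great deal of energy. The forecaster expected a strongly downhill step and an early transition state. It also thought that two strong contacts to the pyridone would hold the reactants together. Only small adjustments of the heavy atoms should be needed, and some reorganisation of the ring's bonding should complete the demand. The forecaster concluded that the barrier should amount to little more than that.

For the two protons, the forecaster judged that the alkoxide should be the strongest driving partner. It expected N6-H6 to be clearly stretched beyond its normal length, with H6 short of the midpoint. The other proton should be less advanced because the ammonium proton should move only once the pyridone ring had begun to act as an anion-like acceptor. H7-O4 would then be a short contact and would not be a formed bond.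

The neural network potential OrbMol v2 provided energies and structures. For the energies, barriers count from the path's first minimum, in gas-phase electronic energy, unless noted; at the start of the path the molecules lie together as one complex.

The calculation finds a barrier of 5.1 kcal/mol. The blind forecast of 2.5 kcal/mol for the barrier turned out 2.6 kcal/mol too low. For the step as a whole, the corresponding figure is a -2.1 kcal/mol reaction energy, from the first minimum to the last, the products staying together as one complex. At this level, and from complex to complex, the step is less downhill than the forecaster expected. A single starting conformer underlies the barrier.

Distances come next. The reactant side has an N7-H7 separation of 1.04 Å at the start of the path and an N6-H6 distance of 1.05 Å at the start of the path. On the product side, the two new bonds appear as an O1-H6 distance of 0.99 Å at the path's product end and an H7-O4 distance of 1.00 Å at the product end.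

Bond orders are Wiberg values, taken from GFN2-xTB. Around H6, the optimised saddle point has N6-H6 with a bond order of 0.35 in the transition state and O1-H6 with a bond order of 0.52. Around H7, the corresponding entries are N7-H7 with a bond order of 0.65 and H7-O4 with a bond order of 0.23. The carbon-oxygen bond of the pyridone appears as O4-C9 with a bond order of 1.37.

In distances, for the two bonds that break, N6-H6 in the transition structure, 1.37 Å, is longer than N7-H7, 1.12 Å. The blind guess of 1.20 Å for N6-H6 in the transition structure lay 0.17 Å too short. For the two bonds that form, O1-H6 at the saddle, 1.14 Å, is shorter than H7-O4, 1.43 Å. The blind forecast of 1.40 Å for H7-O4 in the transition structure came out 0.03 Å too short. The potential approximates ωB97M-V/def2-TZVPD. One shift fitted to DFT on related steps lowered the energy of the saddle point by three tenths of a kcal/mol.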